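`C=[C:2](C)[C:4](=O)O.C[NH:8]N`

The bonds to be made and broken run among C2, C4, N8 and H8, the named atoms in this reaction: `C=[C:2](C)[C:4](=O)O.C[NH:8]N>>C[N:8](N)[C:4](=O)O.C=[CH:2]C`. What changes in this step is this: a carbon-hydrogen bond forms, a carbon-nitrogen bond forms, a carbon-carbon bond breaks and a hydrogen-nitrogen bond breaks; the class of this step holds steps that start from two molecules, taken from a public data set and computed anew, that share one pattern of such changes with it. The class takes in which changing bonds share an atom and leaves out all else in a structure; in size the members go up to 10 non-hydrogen atoms.

The left-hand molecule is methacrylic acid, `C=[C:2](C)[C:4](=O)O`. C2 is an alkene carbon: it carries a methylene end through a double bond, a methyl group, and C4. C4 is the carbon of the carboxylic acid group, with one doubly bonded oxygen and one hydroxyl oxygen in addition to its bond to C2. The partner is methylhydrazine, `C[NH:8]N`. N8 is its substituted nitrogen, and it carries a methyl group, an amino group and H8. The C4-C2 bond breaks, which parts the acid group from the alkene carbon. The N8-H8 bond breaks as well, on the hydrazine side. H8 goes to C2, where the new H8-C2 bond forms, and C4 goes to N8, where the new N8-C4 bond forms. At the saddle point the reacting atoms C2, C4, N8 and H8 form a ring of four atoms. What is new in the products is this: C4 now stands on N8, giving the carbamic acid `C[N:8](N)[C:4](=O)O`, and C2 now bears the former H8, giving propene, `C=CC`.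

The two barriers are taken from the separated molecules; one level serves throughout, B3LYP-D3(BJ)/def2-SVP, for geometries and harmonic frequencies too; free energies are for ideal gases at 1 atm each, 298.15 K; in this class two molecules meet at the saddle point. To reach a free energy of activation the electronic barrier is corrected for zero-point energy, for thermal enthalpy and, through minus the temperature times its change, for entropy. This step's barrier: 57.6 kcal/mol in electronic energy, 67.4 kcal/mol in free energy; the correction is +9.8 kcal/mol. At the saddle point the two partners travel and tumble as one body; the free motion that is lost shows in the entropy term, +12.5 kcal/mol by itself. The class is counted over 88 steps: their median correction is +9.7 kcal/mol, and four in five of them fall between +8.3 kcal/mol and +11.2 kcal/mol; the step told here lies inside that range. A margin of 1.5 kcal/mol around the electronic barrier plus 9.7 kcal/mol took in at least four in five of these steps: keep it for a further step. 57.6 kcal/mol plus 9.7 kcal/mol makes 67.3 kcal/mol; computed: 67.4 kcal/mol; the gap, 0.1 kcal/mol, lies inside the margin. B3LYP-D3(BJ)/def2-SVP puts this step's electronic barrier too low: on the same geometries ωB97M-V/def2-TZVP gives 64.9 kcal/mol.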